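The bonds to be made and broken are read from `COC[C:1](=[CH2:6])[N-:2][N+:3]#[C:9]c1ccccc1>>COC[C:1]1=[N:2][N:3]=[C:9](c2ccccc2)[CH2:6]1`. C9-C6 is the one bond that forms, and no bond breaks outright. C1-C6 drops to a single bond, N2-C1 rises to a double bond, and C9-N3 is drawn triple in the reactant and double in the product. On the left, N2 carries the negative formal charge and N3 the positive one; the product is drawn with neither charge. The methoxymethyl group stands on C1 and the phenyl group on C9. The product holds a five-membered ring. As drawn, from left to right, this step is a 1,5-electrocyclisation of an N-vinyl nitrile imine.

How high is the saddle point on the way to that ring? And what does the answer depend on, once several kinds of energy and several starting points are open? A convention comes first: energies are given in electronic energy at ωB97M-V/def2-TZVP//B3LYP-D3(BJ)/def2-SVP in the gas phase, unless something else is named, and a barrier is counted from the reactant at its lowest located minimum. The calculation finds a barrier of 13.4 kcal/mol in electronic energy above the reactant at its lowest located minimum at ωB97M-V/def2-TZVP//B3LYP-D3(BJ)/def2-SVP in the gas phase.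

Zero-point vibration is the next term to enter, and it brings a barrier of 12.5 kcal/mol in electronic energy with zero-point energy above the reactant at its lowest located minimum at ωB97M-V/def2-TZVP//B3LYP-D3(BJ)/def2-SVP in the gas phase. The enthalpy of activation is the difference in enthalpy between the transition state and the reactant, the heat taken up at constant pressure on the way to the saddle point. For this step the computed value is a barrier of 11.9 kcal/mol in enthalpy above the reactant at its lowest located minimum at ωB97M-V/def2-TZVP//B3LYP-D3(BJ)/def2-SVP in the gas phase. Seen on the geometry method alone, going from electronic energy to enthalpy at B3LYP-D3(BJ)/def2-SVP in the gas phase lowers the barrier, counted from the reactant at its lowest located minimum, by 1.5 kcal/mol.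

Free energy is the next kind, and the harmonic treatment yields a barrier of 13.1 kcal/mol in free energy (harmonic, 1 atm) above the reactant at its lowest located minimum at ωB97M-V/def2-TZVP//B3LYP-D3(BJ)/def2-SVP in the gas phase. The treatment of the low modes then enters, giving a barrier of 12.9 kcal/mol in free energy (low modes after Grimme, 1 atm) above the reactant at its lowest located minimum at ωB97M-V/def2-TZVP//B3LYP-D3(BJ)/def2-SVP in the gas phase. The standard state is the last setting on this list, and it leads to a barrier of 13.1 kcal/mol in free energy (harmonic, 1 M) above the reactant at its lowest located minimum at ωB97M-V/def2-TZVP//B3LYP-D3(BJ)/def2-SVP in the gas phase and to a barrier of 12.9 kcal/mol in free energy (low modes after Grimme, 1 M) above the reactant at its lowest located minimum at ωB97M-V/def2-TZVP//B3LYP-D3(BJ)/def2-SVP in the gas phase.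

From where is the count started? One molecule reacts here, so no separated partners and no complex come into the question. The calculation also has a barrier of 13.1 kcal/mol in electronic energy above the minimum at the reactant end of the path at ωB97M-V/def2-TZVP//B3LYP-D3(BJ)/def2-SVP in the gas phase.

Where does the step lead? The path has a reaction energy of -39.9 kcal/mol in electronic energy between the minima at the two ends of the path at B3LYP-D3(BJ)/def2-SVP in the gas phase. The step has a reaction energy of -51.4 kcal/mol in electronic energy between the minima at the two ends of the path at ωB97M-V/def2-TZVP//B3LYP-D3(BJ)/def2-SVP in the gas phase.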